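Which bonds change in the step `N#C[C:7]([CH:6]=[CH2:3])=[CH2:5].c1csc([CH:9]=[O:2])c1>>N#C[C:7]1=[CH:6][CH2:3][C@@H:9](c2cccs2)[O:2][CH2:5]1`, and how high is its barrier?

As drawn, from left to right, this step is a hetero-Diels-Alder reaction of a diene with a heterodienophile.

Two bonds have to be made, C3-C9 and C5-O2, and no bond breaks outright. Four further bonds change their order: C3-C6 drops to a single bond, C7-C5 drops to a single bond, C9-O2 drops to a single bond, and C6-C7 rises to a double bond.

The diene is a chain of four carbons, C5, C7, C6 and C3, with the double bonds C7-C5 and C3-C6 joined through the single bond C6-C7. C3 and C5 are its methylene ends, C6 bears one hydrogen, and C7 bears the cyano group. The heterodienophile is an aldehyde: C9 is the formyl carbon, doubly bonded to O2, and it bears one hydrogen and a thiophene ring, attached at the ring carbon beside sulfur. The new bonds join the ends of the diene to the carbonyl group in one definite sense: C3, the end on C6, bonds to C9, and C5, the end on C7, bonds to O2. The cyano group and the thiophene ring carry no changing bond.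

At the saddle point the reacting atoms C3, C6, C7, C5, O2 and C9 form a ring of six atoms, and the transition state is endo.

The product is a dihydropyran, a six-membered ring with O2 as its one heteroatom. Its new double bond C6-C7 carries the cyano group on C7, C3 and C5 are now methylene groups, and C9 is a stereocentre bearing hydrogen and the thiophene ring, drawn with one configuration.

Counted from the separated molecules: electronic energies, gas phase, geometries from B3LYP-D3(BJ)/def2-SVP throughout.

18.9 kcal/mol at B3LYP-D3(BJ)/def2-SVP, 25.2 kcal/mol at ωB97M-V/def2-TZVP: this step's barrier moves by +6.3 kcal/mol between the two.

In its class, 638 steps computed alike, the same change comes to +5.2 kcal/mol in the median and to between +1.3 kcal/mol and +9.4 kcal/mol in eight of ten: this step lies inside that span.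

What to allow for on a next step of this class computed alike: 4.2 kcal/mol around the barrier at B3LYP-D3(BJ)/def2-SVP with the class's median added, as in eight of ten or more of these steps.

For this step the sum is 24.1 kcal/mol and the barrier at ωB97M-V/def2-TZVP 25.2 kcal/mol: 1.1 kcal/mol apart, within the allowance.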